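`C[C:6]([CH:1]=[CH2:2])=[CH2:8].CO/[CH:5]=[CH:4]/C#N`

Notes to self on the isoprene cycloaddition. Bonds to keep straight: C2-C4 forms and C8-C5 forms, and these are the only two new bonds. Nothing is marked as breaking. Within the diene, C2-C1 drops to a single bond and C6-C8 drops to a single bond, while C1-C6 rises to a double bond. In the other partner, C4-C5 drops to a single bond.

The two starting molecules are `C[C:6]([CH:1]=[CH2:2])=[CH2:8]` and `CO/[CH:5]=[CH:4]/C#N`. The methyl group stands on C6. C5 carries the methoxy group and C4 carries the cyano group. The product is `CO[C@@H:5]1[CH2:8][C:6](C)=[CH:1][CH2:2][C@H:4]1C#N`, a cyclohexene as drawn, with the methoxy carbon C5 joined to C8 and the cyano carbon C4 joined to C2. At the saddle point the reacting atoms C1, C2, C4, C5, C8 and C6 form a ring of six atoms, and the approach is exo.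

How the set was built: the saddle point and the minima on both sides were optimised at B3LYP-D3(BJ)/def2-SVP in the gas phase. Each other level is a single point on those optimised structures.

Questions I want answered for later. How high is the barrier at the level of the geometry? What does each other level give for this saddle point? What does each give for the reaction energy? By how much, and which way, does each barrier differ from the one at the geometry's own level?

Convention before any energy: barriers are counted from the separated molecules; unless something else is named they are given in electronic energy, in the gas phase, at B3LYP-D3(BJ)/def2-SVP.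

For the climb to this exo saddle point the calculation gives a 20.0 kcal/mol barrier in electronic energy above the separated molecules at B3LYP-D3(BJ)/def2-SVP in the gas phase. The single point with the related level yields a 30.3 kcal/mol barrier in electronic energy above the separated molecules at B3LYP/def2-SVP//B3LYP-D3(BJ)/def2-SVP in the gas phase. Next in my order comes a 17.9 kcal/mol barrier in electronic energy above the separated molecules at PBE0-D3(BJ)/def2-SVP//B3LYP-D3(BJ)/def2-SVP in the gas phase. The remaining level returns a 27.0 kcal/mol barrier in electronic energy above the separated molecules at ωB97X-D/def2-TZVP//B3LYP-D3(BJ)/def2-SVP in the gas phase.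

Now the reaction energies, same order of levels. The ring closure to the product comes with a reaction energy of -39.2 kcal/mol in electronic energy between the separate, relaxed molecules of the two sides at B3LYP-D3(BJ)/def2-SVP in the gas phase. Beside it stands a reaction energy of -31.1 kcal/mol in electronic energy between the separate, relaxed molecules of the two sides at B3LYP/def2-SVP//B3LYP-D3(BJ)/def2-SVP in the gas phase. Then there is a reaction energy of -48.9 kcal/mol in electronic energy between the separate, relaxed molecules of the two sides at PBE0-D3(BJ)/def2-SVP//B3LYP-D3(BJ)/def2-SVP in the gas phase. The fourth entry is a reaction energy of -40.1 kcal/mol in electronic energy between the separate, relaxed molecules of the two sides at ωB97X-D/def2-TZVP//B3LYP-D3(BJ)/def2-SVP in the gas phase.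

Finally the shifts of the barrier, again in that order. Set against B3LYP-D3(BJ)/def2-SVP, B3LYP/def2-SVP//B3LYP-D3(BJ)/def2-SVP raises the barrier, counted from the separated molecules, by 10.3 kcal/mol, both in electronic energy in the gas phase. Set against B3LYP-D3(BJ)/def2-SVP, PBE0-D3(BJ)/def2-SVP//B3LYP-D3(BJ)/def2-SVP lowers the barrier, counted from the separated molecules, by 2.2 kcal/mol, both in electronic energy in the gas phase. Set against B3LYP-D3(BJ)/def2-SVP, ωB97X-D/def2-TZVP//B3LYP-D3(BJ)/def2-SVP raises the barrier, counted from the separated molecules, by 7.0 kcal/mol, both in electronic energy in the gas phase.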